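The bonds that have to be made and broken are read from the reaction as drawn: `C=CC[N+:4](=[CH2:5])[O-:8].FC(F)(F)[CH:6]=[CH2:7]>>C=CC[N:4]1[CH2:5][CH2:7][C@@H:6](C(F)(F)F)[O:8]1`. The step drawn here, read from left to right, is a 1,3-dipolar cycloaddition of a nitrone to an alkene. Two bonds form in this step: C5-C7 joins a carbon end of each molecule, and O8-C6 joins the oxygen of the one molecule to the substituted alkene carbon of the other. C5-N4 drops to a single bond, and C7-C6 drops to a single bond. The left side holds two molecules. The first, `C=CC[N+:4](=[CH2:5])[O-:8]`, is the nitrone; its reacting atoms are C5 and O8, the two ends of the three-atom unit with N4 at the middle. N4 bears a formal positive charge and an allyl group, O8 bears a formal negative charge, and C5 is a methylene carbon. The second, `[CH2:7]=[CH:6]C(F)(F)F`, is the alkene; its reacting atoms are C6 and C7. C6 bears one hydrogen and the trifluoromethyl group, and C7 is an unsubstituted methylene end. The right side holds one molecule, `C=CC[N:4]1[CH2:5][CH2:7][C@@H:6](C(F)(F)F)[O:8]1`, a saturated ring of five atoms in the sequence N4, C5, C7, C6, O8. This product carries no formal charges. C6 is a stereocentre in the product, with its configuration defined in the drawn structure. Geometries, harmonic frequencies and energies are all computed at B3LYP-D3(BJ)/def2-SVP in the gas phase; for both reaction energies the reactant side's energy is taken off the product side's: a difference between the separate, relaxed molecules of the two sides; throughout this class two molecules become one. The electronic reaction energy of this step, -35.0 kcal/mol, becomes -30.6 kcal/mol with zero-point energy: the correction amounts to +4.4 kcal/mol. Zero-point energy is what vibrations hold even at absolute zero; two molecules end as one, so free motion has turned into further vibrations, and the product side holds more zero-point energy. Over all 22,029 computed steps in which two molecules become one, whatever their class, none larger than 28 non-hydrogen atoms, the median of the corrections is +4.5 kcal/mol and four in five fall between +3.4 kcal/mol and +5.6 kcal/mol; where no class is known, add 4.5 kcal/mol to the electronic reaction energy and keep a margin of 1.1 kcal/mol. That margin comes from the classes counted, most of them cycloadditions, and holds less often outside them. +4.2 kcal/mol is the median correction of 494 counted steps of this one class; four in five of them lie from +3.6 kcal/mol to +4.7 kcal/mol; the step told here stands inside that range. With the class known, add 4.2 kcal/mol to a further step's electronic reaction energy to get the one with zero-point energy, with a margin of 0.6 kcal/mol, that range's farthest reach from its median; a margin here is on the correction alone, not on the reaction energy's own accuracy. On this step the coarser rule gives -30.5 kcal/mol against -30.6 kcal/mol computed: 0.1 kcal/mol apart, inside the coarser rule's margin of 1.1 kcal/mol. The class's rule on this step: -35.0 kcal/mol plus 4.2 kcal/mol gives -30.8 kcal/mol, 0.2 kcal/mol from the computed -30.6 kcal/mol, inside the class's margin of 0.6 kcal/mol; of the two the rule by the count of molecules lands nearer.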